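`CC(C)CC[C:5][O:8]C.C[SiH3:3]`

C5-Si3, C5-H3 and Si3-H3 are the bonds at issue in `CC(C)CC[C:5][O:8]C.C[SiH3:3]>>CC(C)CC[C@H:5]([O:8]C)[SiH2:3]C`.

As drawn, from left to right, this step is an insertion of a singlet carbene into the Si-H bond of a hydrosilane.

What are the two molecules on the left? One is the carbene `C[O:8][C:5]CCC(C)C`. Its carbene carbon C5 is drawn with two neighbours: the oxygen O8 of a methoxy group, and a methylene group that starts a chain of two methylene groups ending in an isopropyl group. The other is the hydrosilane `C[SiH3:3]`, in which Si3 carries one methyl group and three hydrogens, H3 among them.

Which bonds change? Two bonds form and one breaks. C5-Si3 forms and joins the two molecules into one. C5-H3 forms as well, and Si3-H3 breaks: H3 passes from Si3 to C5.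

What stands on the right? There is one product, `C[O:8][C@@H:5](CCC(C)C)[SiH2:3]C`. Its C5 has four different neighbours: O8, Si3, the former H3 and the methylene carbon of the chain. This carbon is a stereocentre, and the product is drawn with one configuration at it. Si3 carries C5, the methyl group and two hydrogens.

Reaction energies are differences between the separate, relaxed molecules of the two sides; both levels are run on one set of geometries, from B3LYP-D3(BJ)/def2-SVP; the energies are electronic, in the gas phase. This step's reaction energy is -66.5 kcal/mol at B3LYP-D3(BJ)/def2-SVP and -64.0 kcal/mol at ωB97M-V/def2-TZVP; the shift is +2.5 kcal/mol. Within the class, over 39 counted steps, the median shift is +2.9 kcal/mol, with eight of ten between +1.6 kcal/mol and +3.8 kcal/mol; among those counted, this step lies inside that span. With a further step of this class in hand, the class's rule gives its reaction energy at ωB97M-V/def2-TZVP as the one at B3LYP-D3(BJ)/def2-SVP plus 2.9 kcal/mol, with a margin of 1.3 kcal/mol, as far as that span reaches from the median; that margin is on the change of level alone. Worked on this step, -66.5 kcal/mol plus 2.9 kcal/mol makes -63.6 kcal/mol; the value computed at ωB97M-V/def2-TZVP is -64.0 kcal/mol; 0.4 kcal/mol apart, inside the margin.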